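`CC(=O)[C@@]1(C)C[C@H:5]2[N:2]=[N:4][C@@H:7]1[CH:1]=[N:3]2`

The acetyl group and the methyl group both sit on one quaternary carbon, and that carbon is bonded directly to C7. C5 has a methylene as its neighbour, and the methylene links back to the quaternary carbon. Neither the acetyl group nor the methyl group stands on a reacting atom itself; C1, C5 and C7 each carry one hydrogen. The reactant is `CC(=O)[C@@]1(C)C[C@@H]2N=C[C@H]1N=N2`, with labels `CC(=O)[C@@]1(C)C[C@H:5]2[N:2]=[N:4][C@@H:7]1[CH:1]=[N:3]2`.

Skeleton, for my own reference: a bicycle with two bridgehead carbons and three bridges of two atoms each. C5 and C7 are the bridgeheads. One bridge is the azo unit, N2 double-bonded to N4, with N2 on C5 and N4 on C7. The second is the imine unit, C1 double-bonded to N3, with C1 on C7 and N3 on C5. The third is the methylene plus the quaternary carbon, the methylene on C5 and the quaternary carbon on C7.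

The step as drawn: `CC(=O)[C@@]1(C)C[C@H:5]2[N:2]=[N:4][C@@H:7]1[CH:1]=[N:3]2>>CC(=O)[C@@]1(C)C[CH:5]=[N:3][CH:1]=[CH:7]1.[N:4]#[N:2]`. C7-N4 breaks and N2-C5 breaks in the same step, and the azo bridge leaves as dinitrogen, `[N:4]#[N:2]`, as N4-N2 rises to a triple bond. In the ring that remains, C5-N3 rises to a double bond, C7-C1 rises to a double bond, and N3-C1 drops to a single bond.

What stays is `CC(=O)[C@]1(C)[CH:7]=[CH:1][N:3]=[CH:5]C1`, a dihydropyridine. It is a six-membered ring with one nitrogen. Going round it: quaternary carbon, methylene, C5, N3, C1, C7, and back to the quaternary carbon. The acetyl group and the methyl group stay on the quaternary carbon, which now has the alkene carbon C7 on one side and the methylene on the other. The methylene stands next to the imine carbon C5.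

This reaction's class has a card, which rests on 40 reactions of our own computing; each is, as drawn, a retro-Diels-Alder loss of dinitrogen from the bicyclic adduct of an azine and an alkene, and has a path that joins its two ends; all of them start from the adduct of a 1,2,4-triazine and a 1,1-disubstituted alkene. The level is ωB97M-V/def2-TZVP//B3LYP-D3(BJ)/def2-SVP in the gas phase, the energies are electronic, and a barrier counts from the minimum at the reactant end of the path. The card's median barrier is 10.2 kcal/mol, and eight of ten of its barriers lie between 9.3 kcal/mol and 11.2 kcal/mol. As an estimate for a member left out, the median of the others has a mean absolute error of 0.7 kcal/mol; for 100% of the members it lies within two kcal/mol. This reaction's own estimate, made without it, is 10.2 kcal/mol. The barrier from the calculation itself is 11.0 kcal/mol. Among the card's barriers this one lies inside the span that holds eight of ten. The estimate came out 0.8 kcal/mol too low, a miss about as large as the card's mean error of 0.7 kcal/mol. At the saddle point, C7-N4: between 1.80 Å and 1.87 Å in eight of ten of the card's reactions, 1.82 Å by the card's estimate, 1.87 Å in the calculation; N2-C5: between 1.77 Å and 1.84 Å in eight of ten of the card's reactions, 1.82 Å by the card's estimate, 1.78 Å in the calculation. As judged by how far its bonds have changed, the saddle point is early.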